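`CC[N+:2](=[CH2:3])[O-:1].C/[N:4]=[CH:7]/CC(F)F`

Bonds to make: C3-N4 and O1-C7, both read off `CC[N+:2](=[CH2:3])[O-:1].C/[N:4]=[CH:7]/CC(F)F>>CC[N:2]1[CH2:3][N:4](C)[C@@H:7](CC(F)F)[O:1]1`. The step drawn here, read from left to right, is a 1,3-dipolar cycloaddition of a nitrone to an imine.

The nitrone has C3, a methylene end, double-bonded to N2. N2 also carries the ethyl group and O1, with a formal plus charge on N2 and a formal minus charge on O1. The imine has N4 double-bonded to C7. A methyl group sits on N4, and C7 carries one hydrogen and a difluoroethyl chain: a methylene attached to C7, then a carbon with two fluorines. C3-N2 drops to a single bond, and N4-C7 drops to a single bond. The product is a five-membered ring running O1, N2, C3, N4, C7 and back to O1, with no formal charges on it. In that ring C3 is a methylene between the two nitrogens, and C7 is a stereocentre, drawn as one configuration.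

The geometries are those optimised in the gas phase, and a solvent model enters by single-point energies on them; one level serves throughout, B3LYP-D3(BJ)/def2-SVP, and the energies are electronic; the zero of every barrier is the separated molecules. This step's barrier stands at 6.2 kcal/mol in a conductor-like polarizable continuum model of acetonitrile and at 5.2 kcal/mol in the SMD (solvation model based on density) continuum model of acetonitrile; that makes a shift of -1.0 kcal/mol. Looking at all 65 counted steps of this class, the shift of the barrier has -1.1 kcal/mol as its median and -1.7 kcal/mol to -0.6 kcal/mol as the span of eight in ten; this step is one of the counted; it lies within that span. As for a further step of this class, its barrier in the conductor-like model of acetonitrile less 1.1 kcal/mol stands for the one in the SMD model of acetonitrile; the margin on that is 0.6 kcal/mol, the farthest that the span runs from its median; the margin is on the shift alone, not on how true either model is; the margin of this class is larger than half of its median shift (0.6 kcal/mol against 1.1 kcal/mol): in eight of ten counted steps the barrier shifts the same way, by -1.7 kcal/mol at one end and -0.6 kcal/mol at the other. Worked through for this step, 6.2 kcal/mol less 1.1 kcal/mol equals 5.1 kcal/mol; the calculation in the SMD model of acetonitrile gives 5.2 kcal/mol; the gap, 0.1 kcal/mol, lies inside the margin; had nothing been taken off, 1.0 kcal/mol would lie between the two.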